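Groups on the reacting atoms, read straight off the drawing: `C[N:5]=[N+:1]=[N-:2].C[C:4]([N+](=O)[O-])=[CH2:6]>>C[N:5]1[N:1]=[N:2][CH2:6][C@:4]1(C)[N+](=O)[O-]`. As drawn, from left to right, this step is a 1,3-dipolar cycloaddition of an azide to an alkene. One molecule is methyl azide: a methyl group sits on N5, and the chain of three nitrogens runs N5, N1, N2, with the formal plus on N1 and the formal minus on N2. The other is a nitro-substituted alkene: C4 carries a methyl group and a nitro group and is double-bonded to C6, a methylene end. Two bonds form. N5-C4 forms between the methyl-bearing nitrogen of the azide and the carbon with the nitro group. N2-C6 forms between the terminal nitrogen of the azide and the methylene end. C4-C6 drops to a single bond, and N5-N1 drops to a single bond too. The product is a five-membered ring of three nitrogens and two carbons, and the formal charges on N1 and N2 are gone. In it, C4 has four different partners: its methyl group, its nitro group, N5 and C6. It is drawn as a stereocentre with one configuration. The zero of every barrier is the separated molecules; one level serves throughout, B3LYP-D3(BJ)/def2-SVP, and the energies are electronic; no structure was relaxed in a solvent model: each such model acts on the gas-phase geometries as they are. This step's barrier stands at 10.3 kcal/mol in the gas phase and at 11.5 kcal/mol in a conductor-like polarizable continuum model of toluene, a shift of +1.2 kcal/mol with the change of medium. Looking at all 759 counted steps of this class, the median shift of the barrier is +0.9 kcal/mol; eight of ten lie between +0.4 kcal/mol and +1.6 kcal/mol; this step, itself counted, lies within that span. When a further step of the class is taken up, the barrier in the gas phase plus 0.9 kcal/mol serves as the estimate of the one in the conductor-like model of toluene; the margin on that is 0.7 kcal/mol, the farthest that the span runs from its median; no error of a continuum model is in that margin, only the spread of the shift; with 0.7 kcal/mol of margin on 0.9 kcal/mol, eight cases of ten share the sign of the shift, while its size runs from +0.4 kcal/mol to +1.6 kcal/mol. Carried out on this step, the rule gives 10.3 kcal/mol plus 0.9 kcal/mol, that is 11.2 kcal/mol; in the conductor-like model of toluene the calculation finds 11.5 kcal/mol, and that leaves 0.3 kcal/mol, inside the margin; without the 0.9 kcal/mol of the rule the gap is 1.2 kcal/mol.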